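The bonds that have to change stand in the drawn reaction, `c1ccc([C:1]#[N+:2][CH2-:8])cc1.C[C@@H](Cl)[CH:7]=[O:9]>>C[C@@H](Cl)[C@H:7]1[C:1](c2ccccc2)=[N:2][CH2:8][O:9]1`. C1-C7 forms, C8-O9 forms, C1-N2 drops to a double bond, and C7-O9 drops to a single bond. Every atom on the left stands again in the product, and that product holds a five-membered ring.

As drawn, from left to right, this step is a 1,3-dipolar cycloaddition of a nitrile ylide to a carbonyl group.

Partner A is `[CH2-:8][N+:2]#[C:1]c1ccccc1`, which bears C1, N2 and C8, and partner B is `C[C@@H](Cl)[CH:7]=[O:9]`, which bears C7 and O9. A phenyl group stands on C1, and C8 is a methylene end. C7 is the carbonyl carbon, and next to it stands the carbon that carries the chlorine and a methyl group. Two questions are open here: do the two new bonds grow evenly, and which partner passes charge to the other?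

What do the new bonds look like at the saddle point? The optimised structure has C1-C7 at 2.12 Å and C8-O9 at 2.41 Å at the transition state. The same two bonds reach C1-C7 at 1.53 Å at the product end of the path and C8-O9 at 1.43 Å.

By bond order is meant the Wiberg bond order in the IAO basis, by charge the IAO charge, at B3LYP-D3(BJ)/def2-SVP. Which of the two new bonds has come further? In the calculation, the bond order of C1-C7 at the transition state, 0.39, is larger than that of C8-O9, 0.17. Counted as progress, C1-C7 stands at 35% of its change in bond order at the transition state, and C8-O9 stands at 15% of its change in bond order. At the transition state, C1-C7 is further along than C8-O9. Of the bonds already present, the same structure shows a bond order of 1.58 for C7-O9 at the transition state and a bond order of 1.60 for C8-N2.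

Where between the two ends of the path does this point lie? On average the two forming bonds stand at 25% of their change in bond order, and the transition state is early. The path has a single stage, with a synchronicity of 0.61 at the transition state.

Which way does the charge go? Here partner A has given up 0.30 e of charge at the transition state, and partner B has taken up 0.30 e of charge at the transition state. The frontier orbitals of the separate partners stand beside this: the gap from the HOMO of partner B to the LUMO of partner A at B3LYP-D3(BJ)/def2-SVP, 5.9 eV, is larger than the gap from the HOMO of partner A to the LUMO of partner B at B3LYP-D3(BJ)/def2-SVP, 4.0 eV.

What does it cost to bend each partner into shape? Energies enter the story at this point. The setting, unless another is named: free energy (low modes after Grimme, 1 atm), ωB97M-V/def2-TZVP//B3LYP-D3(BJ)/def2-SVP, the gas phase, with a barrier measured from the complex of the two partners. For the bending, the electronic distortion energy of partner A at B3LYP-D3(BJ)/def2-SVP in the gas phase, 9.6 kcal/mol, and that of partner B, 9.7 kcal/mol, are about the same. Set against that cost is an electronic interaction energy of -25.8 kcal/mol between the two distorted partners at the transition state at B3LYP-D3(BJ)/def2-SVP in the gas phase.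

How high is the step, then, and where does it end? The calculation gives a 5.1 kcal/mol barrier at ωB97M-V/def2-TZVP//B3LYP-D3(BJ)/def2-SVP in the gas phase, in free energy (low modes after Grimme, 1 atm), above the complex of the two partners. The path closes with a reaction energy of -50.0 kcal/mol at ωB97M-V/def2-TZVP//B3LYP-D3(BJ)/def2-SVP in the gas phase, in free energy (low modes after Grimme, 1 atm), between the minima at the two ends of the path.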